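`C[C:3](N)([CH:7]=O)[CH2:2][CH3:1]`

In step 1 C1-C7 forms and C3-C7 and C2-C1 break. The molecule in which this is read is `CCC(C)(N)C=O`, drawn with labels as `C[C:3](N)([CH:7]=[O:9])[CH2:2][CH3:1]`. Its centre is the quaternary carbon C3, which bears a methyl group, an amino group, the aldehyde carbon C7 and an ethyl group made up of C2 and the terminal methyl carbon C1. The atoms C3, C2, C1 and C7 are the four that take part, and at the transition state of the first step the reacting atoms form a ring of four atoms. What does the change leave behind? On the product side stand two molecules. In `C=C(C)N`, with labels `C[C:3](N)=[CH2:2]`, C3 keeps its methyl and amino groups, and C2 is a terminal methylene carbon. The bond C3-C2 rises to a double bond between the two drawings. In `CC=O`, with labels `[O:9]=[CH:7][CH3:1]`, the aldehyde carbon C7 carries the methyl carbon C1 where the reactant had C3 as its neighbour. Read as still pictures, the reactant is one chain of carbons with a formyl group on its branching atom, and the product side is an amino-substituted alkene beside a two-carbon aldehyde.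

How far has each of these bonds changed at the saddle point? A word on the quantities is needed: bond orders are Wiberg bond orders in the IAO basis and charges are IAO charges, at B3LYP-D3(BJ)/def2-SVP on the data set's geometries. The optimised geometry shows 2.01 Å for C1-C7 and 1.75 Å for C3-C7 and 2.27 Å for C2-C1 at the saddle point of step 1. For the two bonds that break, the analysis gives a C3-C7 bond order of 0.59 and a C2-C1 bond order of 0.31. The new bond appears with a C1-C7 bond order of 0.47, and the bond that is drawn double in the alkene with a C3-C2 bond order of 1.16. Whether a methyl carbon held between two partners in a four-membered arrangement can be described by any simple drawing is a question that these numbers raise and leave standing.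

The labels are carried from one step into the next, so that an atom has one label throughout. Where a molecule has several like atoms, which of them gets the label is our convention, no finding.

In step 2 C3-C7 and C2-O9 form. The two molecules of the preceding side are now the reactants, and the four atoms C3, C2, O9 and C7 are those of the alkene double bond and of the carbonyl group. Again the reacting atoms form a ring of four atoms at the transition state. The product is `C[C@@H]1OC[C@]1(C)N`, with labels `C[C@@:3]1(N)[C@H:7]([CH3:1])[O:9][CH2:2]1`. It is a single molecule with a four-membered ring of three carbons and one oxygen. In that ring C3 is bonded to C7 and to C2, and O9 bridges C7 and C2. C3 keeps its methyl and amino groups outside the ring, and C7 keeps the methyl carbon C1 and one hydrogen. C3-C2 drops to a single bond, and C7-O9 drops to a single bond as well. Both C3 and C7 are drawn as stereocentres in the product, with the configuration given in the structure.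

Which of the two new ring bonds stands where at this saddle point? In the computed geometry one finds 1.97 Å for C3-C7 and 2.01 Å for C2-O9 at the saddle point of step 2. The corresponding analysis has a C3-C7 bond order of 0.43 and a C2-O9 bond order of 0.34. The two former double bonds are found with a C3-C2 bond order of 1.22 and a C7-O9 bond order of 1.23.

From the first structure to the last, by the labels: C1-C7 and C2-O9 are there at the end and were not at the start; C2-C1 was there at the start and is not at the end; C3-C7 breaks and forms again on the way.

The energies need their conventions stated before any value is given.

What is given here are electronic energies, without zero-point or thermal corrections, at B3LYP-D3/TZVP in the gas phase, and a barrier counts from the side before its step, each molecule optimised on its own. From the RGD1 data set come the energies, at B3LYP-D3/TZVP; from us the bond orders and charges, at B3LYP-D3(BJ)/def2-SVP on its geometries; the set tied each saddle point to its reaction by a trained classifier and reports no path followed from any of them at a DFT level.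

The first group of statements concerns how the two entries were joined, the profile that results, and where it comes out.

Each step is an entry of its own in the data set; we have joined them: one entry's product side is the next entry's reactant side, and its energies in the two entries agree within 0.05 kcal/mol. Whether a molecule would take this road, the numbers do not say. In kcal/mol, with the starting molecule at zero: step 1 climbs by 86.7 to 86.7 and ends at 13.9; step 2 climbs by 67.4 to 81.3 and ends at 18.5. As to the last side, the end of this chain lies 18.5 kcal/mol above the starting molecule. For the second transition state, the saddle point of step 2 lies 81.3 kcal/mol above the starting molecule: the products of step 1 lie 13.9 kcal/mol above the starting molecule, and step 2's barrier of 67.4 kcal/mol comes on top of that.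

The second group concerns the two steps set against each other and the top of the profile. Step 1 has the largest barrier, 86.7 kcal/mol, which is also the largest rise to any later saddle point: judged by electronic energy, it is the slowest step of this chain. Finally, the highest point of this chain is the saddle point of step 1, 86.7 kcal/mol above the starting molecule.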